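Take the two bonds that have to change in `c12c(oc(n1C[N:2]1CCN(CC1)c1ccc(cc1)F)=O)cccn2.[CH2:8](C=C)[Br:5]>>c12oc(=O)n(C[N+:2]3(CCN(CC3)c3ccc(cc3)F)[CH2:8]C=C)c1nccc2.[Br-:5]`: N2-C8 forms and C8-Br5 breaks. What do you see on each side? In the substrate, N2 is a ring nitrogen bonded to three carbons, one of them the methylene that links it to the fused ring system. In the allyl bromide, C8 is the methylene that carries Br5. In the product, N2 bears four carbons and a formal positive charge, and bromide stands alone as an anion. The change drawn is a displacement of halide from an alkyl halide by a tertiary amine.

Now, what do you want to know? How high is the barrier of this step? What kind of energy does that height belong to? And from where do you count it? One saddle point can carry several numbers, each of them correct. Here is the convention: values are gas-phase electronic energy, counted from the separate molecules, except where stated. Both geometries and energies were obtained with OrbMol v2, which is a neural network potential.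

So how high is it? The saddle point of this step has a barrier that comes to 23.3 kcal/mol in electronic energy above the separated molecules. The barrier rests on a single starting conformer.

Now change the kind of energy. What does the treatment of low modes after Grimme do? Each vibration's entropy is placed between that of a harmonic oscillator and that of a free rotor, the softer the vibration the closer to the rotor, while zero-point energy and enthalpy stay harmonic. The same saddle point then shows a barrier that comes to 39.1 kcal/mol in free energy (low modes treated after Grimme, 298 K, 1 atm) above the isolated molecules. Free energy instead of electronic energy raises the barrier counted from the isolated molecules by 15.8 kcal/mol.

Next question: from where do you count? Two partners give you two zeros, and the saddle point stays the same picture for both. From the two partners' complex the electronic barrier is 7.0 kcal/mol higher than from the separate molecules. What number belongs to that second count? The saddle point stands at a barrier that comes to 30.3 kcal/mol in electronic energy above the partners' complex. Go over to free energy for this count as well, and you have a barrier that comes to 32.9 kcal/mol in free energy above the two partners' complex. The potential was trained to match ωB97M-V/def2-TZVPD.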